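In `CO[c:4]1[cH:1][cH:7]o[cH:8]1.Brc1ccc(C[CH:9]=[O:6])cc1>>CO[C:4]1=[CH:1][C@@H:7]2O[C@H:8]1[C@@H:9](Cc1ccc(Br)cc1)[O:6]2`, the bonds to be made are C8-C9 and C7-O6. C8 and C7 are the two ring carbons bonded to the furan oxygen, and C9 and O6 are the two ends of the aldehyde's carbon-oxygen double bond. The result is a bridge of two atoms across the ring. No bond is drawn as breaking. Among the bonds already there, C9-O6 drops to a single bond, C8-C4 drops to a single bond, C1-C7 drops to a single bond, and C4-C1 rises to a double bond.

The partner `COc1ccoc1` stays the same in both reactions. The 4-bromophenyl member has its group on the methylene carbon of `[O:6]=[CH:9]Cc1ccc(Br)cc1`. The fluoro member has a fluorine atom in that place, in `[O:6]=[CH:9]CF`. The methylene carbon is bonded to C9, which forms a new bond, and the varied group therefore stands on the neighbour of a reacting atom, with one carbon between it and C9.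

What does this exchange do to the barrier? And what happens at each transition state to C8-C9, the new bond at C9, and to C7-O6?

Energies are needed now, and unless the sentence names something else, read every energy as electronic energy at ωB97M-V/def2-TZVP on geometries from B3LYP-D3(BJ)/def2-SVP in the gas phase and every barrier as measured from the separated molecules. In the calculation, going from the fluoro member to the 4-bromophenyl member raises the barrier in electronic energy above the separated molecules at ωB97M-V/def2-TZVP//B3LYP-D3(BJ)/def2-SVP in the gas phase by 2.6 kcal/mol, from 15.2 kcal/mol to 17.8 kcal/mol.

The varied group is attached one carbon away from C9, and C8-C9 is the new bond at that atom. The next question is how C8-C9 and C7-O6 compare in each member, and for that comparison the bond orders are of Wiberg's kind, in the IAO basis, at B3LYP-D3(BJ)/def2-SVP. At the transition state of the fluoro member, C8-C9 is further along than C7-O6, and C8-C9 is further along than C7-O6 at the transition state of the 4-bromophenyl member.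

How long are these two bonds, and how evenly do they change? The two members are about the same in the C8-C9 distance, the C7-O6 distance, the mean share of their change in bond order that the two forming bonds have made and the synchronicity, all at the transition state. And where on the path does the saddle point lie? The transition state is central in both members.

The step ends in the bridged products `CO[C:4]1=[CH:1][C@@H:7]2O[C@H:8]1[C@@H:9](Cc1ccc(Br)cc1)[O:6]2` and `CO[C:4]1=[CH:1][C@@H:7]2[O:6][C@@H:9](CF)[C@H:8]1O2`, each with the ring oxygen and O6 both bonded to C7. As for the energy of the step, the reaction energy in electronic energy between the separate, relaxed molecules of the two sides at ωB97M-V/def2-TZVP//B3LYP-D3(BJ)/def2-SVP in the gas phase for the 4-bromophenyl member, -6.6 kcal/mol, is higher than that for the fluoro member, -7.9 kcal/mol.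

One further comparison returns to the barrier: the barrier in electronic energy above the separated molecules at B3LYP-D3(BJ)/def2-SVP in the gas phase for the 4-bromophenyl member, 15.7 kcal/mol, is higher than that for the fluoro member, 12.8 kcal/mol.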